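What barrier does each orientation show when `CC[C:3]#[N+:6][CH2-:2]` adds across the triple bond of `Cl[C:1]#[CH:9]`, and how far apart do the two barriers lie?

Start with the groups on the reacting atoms. The dipole has two ends. C3 carries the ethyl group and is triple-bonded to N6, which bears the formal positive charge. C2 is a methylene end attached to N6, and it bears the formal negative charge. The alkyne has two unlike ends as well: C1 carries the chlorine, and C9 carries a hydrogen atom. Each end of the dipole can bond to either end of the alkyne, so the same two molecules can join in two ways, and two new bonds form in each.

The substituted carbon at substituted carbon path joins the ethyl-bearing C3 to the chlorine-bearing C1, and the methylene carbon C2 to C9: `CC[C:3]#[N+:6][CH2-:2].Cl[C:1]#[CH:9]>>CC[C:3]1=[N:6][CH2:2][CH:9]=[C:1]1Cl`. Here C3-C1 and C2-C9 form, and the product is `CC[C:3]1=[N:6][CH2:2][CH:9]=[C:1]1Cl`. The substituted carbon at unsubstituted carbon path joins C3 to C9, and C2 to C1: `CC[C:3]#[N+:6][CH2-:2].Cl[C:1]#[CH:9]>>CC[C:3]1=[N:6][CH2:2][C:1](Cl)=[CH:9]1`. Here C3-C9 and C2-C1 form, and the product is `CC[C:3]1=[N:6][CH2:2][C:1](Cl)=[CH:9]1`. Each product is a five-membered ring holding one nitrogen atom. The chlorine-bearing ring carbon C1 is bonded to C3 in the one product and to C2 in the other. In both, a ring double bond joins C1 and C9.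

Which orientation should have the lower barrier, judging from the structures alone? The forecaster reasoned, probably mistakenly, that the filled frontier orbital of the dipole would be largest on C2; in a simple nitrile ylide that orbital is usually taken to be largest on the nitrile carbon, here C3. It reasoned, mistakenly, that lone-pair donation from the chlorine would push the empty orbital of the alkyne onto C9; such donation in fact shifts the filled orbital toward C9 and the empty one toward C1. On that mistaken premise, the forecaster thought that C9 would be the electrophilic end of the alkyne. The forecaster judged that C2 should seek C9, which would bring C3 onto C1. The forecaster expected that the substituted carbon at substituted carbon path would have the lower barrier.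

Unless something else is named, barriers are counted from the separated molecules and given in electronic energy, in the gas phase, at ωB97M-V/def2-TZVP//B3LYP-D3(BJ)/def2-SVP. The blind forecast that the substituted carbon at substituted carbon path would have the lower barrier does not hold: the barrier in electronic energy above the separated molecules at ωB97M-V/def2-TZVP//B3LYP-D3(BJ)/def2-SVP in the gas phase on the substituted carbon at substituted carbon path, 6.7 kcal/mol, and that on the substituted carbon at unsubstituted carbon path, 7.2 kcal/mol, are about the same.

Next come the new bonds at each saddle point, and the bond orders are of Wiberg's kind, in the IAO basis, at B3LYP-D3(BJ)/def2-SVP. Start with the pair C3-C1 and C2-C9. C3-C1 stands at 18% of its change in bond order at the transition state of the substituted carbon at substituted carbon path, and C2-C9 stands at 15% of its change in bond order. C3-C1 and C2-C9 are about equally far along at the transition state of the substituted carbon at substituted carbon path. The other pair is C3-C9 and C2-C1. C3-C9 stands at 15% of its change in bond order at the transition state of the substituted carbon at unsubstituted carbon path, and C2-C1 stands at 18% of its change in bond order. At the transition state of the substituted carbon at unsubstituted carbon path, C2-C1 and C3-C9 are about equally far along.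

How far apart do the two barriers lie? The barrier in electronic energy above the separated molecules at ωB97M-V/def2-TZVP//B3LYP-D3(BJ)/def2-SVP in the gas phase of the substituted carbon at unsubstituted carbon path and that of the substituted carbon at substituted carbon path lie 0.5 kcal/mol apart, which counts as about the same. The substituted carbon at substituted carbon path and the substituted carbon at unsubstituted carbon path lie too close to name a winner.

Where do the saddle points stand along their paths? The transition state is early in both paths, and the two paths are about the same in the mean share of their change in bond order that the two forming bonds have made and the synchronicity, all at the transition state.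

Turning to the two product rings, the reaction energy in electronic energy between the separate, relaxed molecules of the two sides at ωB97M-V/def2-TZVP//B3LYP-D3(BJ)/def2-SVP in the gas phase on the substituted carbon at substituted carbon path, -104.7 kcal/mol, and that on the substituted carbon at unsubstituted carbon path, -104.6 kcal/mol, are about the same.

One further pair of barriers remains. The calculation has a 3.9 kcal/mol barrier in electronic energy above the separated molecules at B3LYP-D3(BJ)/def2-SVP in the gas phase on the substituted carbon at substituted carbon path. Beside it stands a 4.9 kcal/mol barrier in electronic energy above the separated molecules at B3LYP-D3(BJ)/def2-SVP in the gas phase on the substituted carbon at unsubstituted carbon path.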